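Trust only the drawing to begin with: `C/[CH:4]=[CH:5]/[CH:6]=[O:2].CCO[CH:3]=[C:7](C)C>>CCO[C@H:3]1[O:2][CH:6]=[CH:5][C@@H:4](C)[C:7]1(C)C`. C4 carries a methyl group and a double bond to C5, and C5 is joined to C6, the aldehyde carbon with its double bond to O2. In the other molecule C3 carries the ethoxy group, C7 carries two methyl groups, and a double bond joins C3 to C7. Two bonds form, C4-C7 and O2-C3, and the ring drawn on the right has six atoms: O2, C3, C7, C4, C5 and C6. C5-C6 rises to a double bond. C4-C5 drops to a single bond, C6-O2 drops to a single bond, and C7-C3 drops to a single bond. The step drawn here, read from left to right, is a hetero-Diels-Alder reaction of a heterodiene with an alkene.

What can these groups promise before any calculation? The forecaster reasoned that the ethoxy group would push electron density onto C7 and make it the nucleophilic end of its double bond. C4 should be the electrophilic carbon. The forecaster expected C4-C7 to change before O2-C3, with the oxygen closing onto C3 later. The forecaster judged that no intermediate would appear, so it expected a path in one stage. The transition state should be central, with C4-C7 largely formed and O2-C3 still long. The forecaster argued that the two methyl groups on C7 would raise the barrier, since C4-C7 would form at that carbon.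

Every one of those claims now has to face the calculation. Unless the sentence names something else, read every energy as electronic energy at B3LYP-D3(BJ)/def2-SVP in the gas phase and every barrier as measured from the complex of the two partners. The charges are IAO charges and the bond orders are of Wiberg's kind, in the IAO basis.

Where does the transition state lie? The transition state is reached at 46% of the stretch of the path in which the bonds change. What do C4-C7 and O2-C3 look like at the top of the climb? 46% of the way along the stretch of the path in which the bonds change, the electronic energy at B3LYP-D3(BJ)/def2-SVP in the gas phase lies 21.9 kcal/mol above the complex of the two partners; C4-C7 measures 2.01 Å (bond order 0.52), O2-C3 measures 2.23 Å (0.24). And judged by bond order, where does that point stand? The blind forecast that the transition state would be central holds: the two forming bonds have made 40% of their change in bond order at the transition state, on average: by that measure (under 40% early, over 60% late) it is central; where it lies on the way, in per cent of the stretch, is another measure.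

How high is the saddle? One computed figure is a 24.8 kcal/mol barrier in electronic energy above the complex of the two partners at ωB97M-V/def2-TZVP//B3LYP-D3(BJ)/def2-SVP in the gas phase. The path's own figure is a 21.9 kcal/mol barrier in electronic energy above the complex of the two partners at B3LYP-D3(BJ)/def2-SVP in the gas phase. The blind forecast of 19.0 kcal/mol for the barrier in electronic energy above the complex of the two partners at B3LYP-D3(BJ)/def2-SVP in the gas phase was 2.9 kcal/mol too low.

Do C4-C7 and O2-C3 change together or in turn? The blind forecast that C4-C7 would change before O2-C3 along the path holds: along the path C4-C7 changes before O2-C3. C4-C7 is half changed at 44% of the stretch of the path in which the bonds change, and O2-C3 is half changed at 66% of that stretch. Does the path stop anywhere on the way, at an intermediate? The blind forecast that the path would run in one stage holds: the path has a single stage.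

What has become of C4-C7 and O2-C3 further along? 75% of the way along the stretch of the path in which the bonds change, the electronic energy at B3LYP-D3(BJ)/def2-SVP in the gas phase lies 9.2 kcal/mol above the complex of the two partners; C4-C7 measures 1.65 Å (bond order 0.88), O2-C3 measures 1.93 Å (0.56). At 75% of that stretch the path is not yet at its end: the energy there lies 31.7 kcal/mol above the minimum at the product end of the path. The calculation finds a reaction energy of -22.5 kcal/mol in electronic energy between the minima at the two ends of the path at B3LYP-D3(BJ)/def2-SVP in the gas phase.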